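Let us start with the ring of six atoms in which the bonds change: four carbons from the diene `CC(=O)O/[CH:3]=[CH:7]/[CH:8]=[CH2:9]` and the carbon and the oxygen of the aldehyde `FC[CH:6]=[O:5]`. We keep these labels on the board throughout. On the diene, C3 carries the acetoxy group and C9 is the methylene end. On the aldehyde, C6 carries the fluoromethyl group and O5 is the carbonyl oxygen.

Two new bonds close the ring, and the atoms can pair up in two ways. One way is `CC(=O)O/[CH:3]=[CH:7]/[CH:8]=[CH2:9].FC[CH:6]=[O:5]>>CC(=O)O[C@@H:3]1[CH:7]=[CH:8][CH2:9][O:5][C@@H:6]1CF`, in which C3-C6 forms and C9-O5 forms. We call this way ortho. The other way is `CC(=O)O/[CH:3]=[CH:7]/[CH:8]=[CH2:9].FC[CH:6]=[O:5]>>CC(=O)O[C@@H:3]1[CH:7]=[CH:8][CH2:9][C@@H:6](CF)[O:5]1`, in which C9-C6 forms and C3-O5 forms. We call this way meta, and in its product C3 carries two oxygens, O5 and the acetoxy oxygen. Each way then goes by two names, endo and exo. The new bonds are the same under both names, and the drawn products differ in the configuration at C6. That leaves four names to write in a column: the endo ortho path, the exo ortho path, the exo meta path and the endo meta path.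

Along each of them C3-C7 drops to a single bond, C8-C9 drops to a single bond, C6-O5 drops to a single bond, and C7-C8 gains double-bond character. Each drawn product has one ring double bond, between C7 and C8. The drawings give us atoms and connections, and the heights have to come from the calculation. So the questions go up on the board. How high is each barrier? Does the pairing of the atoms or the name endo or exo go with the gaps between them? How far has each new bond come at each transition state?

We begin with the bonds, going path by path. Bond orders are Wiberg bond orders in the IAO basis, at B3LYP-D3(BJ)/def2-SVP. We walk the endo ortho path up to its saddle point, where C3-C6 has covered 44% of the way to its product bond order at the transition state of the endo ortho path, and C9-O5 has covered 40% of the way to its product bond order. The two forming bonds have made 42% of their change in bond order on average. The exo ortho path has the same pair of new bonds: C3-C6 has covered 45% of the way to its product bond order at the transition state of the exo ortho path, and C9-O5 has covered 38% of the way to its product bond order. The two forming bonds have made 41% of their change in bond order on average.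

Now we cross to the other column, where the new bonds are C9-C6 and C3-O5. On the exo meta path, C9-C6 has covered 47% of the way to its product bond order at the transition state of the exo meta path, and C3-O5 has covered 28% of the way to its product bond order. The two forming bonds have made 38% of their change in bond order on average. On the endo meta path, C9-C6 has covered 47% of the way to its product bond order at the transition state of the endo meta path, and C3-O5 has covered 27% of the way to its product bond order. The two forming bonds have made 37% of their change in bond order on average.

Next we turn to the energies. The level is ωB97M-V/def2-TZVP//B3LYP-D3(BJ)/def2-SVP in the gas phase, the energies are given in electronic energy and a barrier is counted from the separated molecules, unless something else is named. Each of the four saddle points now gets its number in the column. In rising order of the barrier in electronic energy above the separated molecules at ωB97M-V/def2-TZVP//B3LYP-D3(BJ)/def2-SVP in the gas phase: the endo meta path, 17.3 kcal/mol; the exo meta path, 18.6 kcal/mol; the endo ortho path, 23.5 kcal/mol; the exo ortho path, 24.8 kcal/mol. We set the two meta paths side by side: the barrier in electronic energy above the separated molecules at ωB97M-V/def2-TZVP//B3LYP-D3(BJ)/def2-SVP in the gas phase of the endo meta path lies 1.3 kcal/mol below that of the exo meta path. The endo meta path is favoured over the exo meta path, of the paths computed. For the two endo paths, the barrier in electronic energy above the separated molecules at ωB97M-V/def2-TZVP//B3LYP-D3(BJ)/def2-SVP in the gas phase of the endo ortho path lies 6.2 kcal/mol above that of the endo meta path.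

Now we look at the four saddle points again, one question at a time. Where on its path does each one stand? On the ortho side, the transition state of the endo ortho path is central, and the transition state of the exo ortho path is central. On the meta side, the transition state of the exo meta path is early, and the transition state of the endo meta path is early. How evenly do the two new bonds move at each saddle point? In rising order of the synchronicity at the transition state: the endo meta path, 0.73, and the exo meta path, 0.75, about the same; the exo ortho path, 0.92, and the endo ortho path, 0.95, about the same. And on the meta side, which of the two new bonds has come further? C9-C6 is further along than C3-O5 at the transition state of the exo meta path, and at the transition state of the endo meta path, C3-O5 is less advanced than C9-C6.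

One column is still empty, the one for the products: `CC(=O)O[C@@H]1C=CCO[C@@H]1CF` on the endo ortho path, `CC(=O)O[C@@H]1C=CCO[C@H]1CF` on the exo ortho path, `CC(=O)O[C@@H]1C=CC[C@@H](CF)O1` on the exo meta path and `CC(=O)O[C@@H]1C=CC[C@H](CF)O1` on the endo meta path. We fill it in with what the calculation has for them. In rising order of the reaction energy in electronic energy between the separate, relaxed molecules of the two sides at ωB97M-V/def2-TZVP//B3LYP-D3(BJ)/def2-SVP in the gas phase: the exo meta path, -35.3 kcal/mol; the endo meta path, -34.2 kcal/mol; the endo ortho path, -29.5 kcal/mol, and the exo ortho path, -28.8 kcal/mol, about the same. Does the reaction energy go along with the barrier here? Among the four paths, in four of the five pairs that differ in both, the lower barrier in electronic energy above the separated molecules at ωB97M-V/def2-TZVP//B3LYP-D3(BJ)/def2-SVP in the gas phase goes with the lower reaction energy between the separate, relaxed molecules of the two sides, in the other one with the higher; in one further pair the barrier differs though the reaction energy does not.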